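`[Pd+:5](<-[OH:1][B-:3]([c:4]1ccc(F)cc1)(O)O)(<-[P:2](C(C)C)(C(C)C)C(C)C)[c:6]1ccsc1C1=NN[C@@H](C1)c1ccc(N2CCCCC2)cc1`

The two aryl groups start on different atoms: the thienyl ring sits on Pd5 through C6, and the fluorophenyl ring sits on B3 through C4. Here is the step: `[Pd+:5](<-[OH:1][B-:3]([c:4]1ccc(F)cc1)(O)O)(<-[P:2](C(C)C)(C(C)C)C(C)C)[c:6]1ccsc1C1=NN[C@@H](C1)c1ccc(N2CCCCC2)cc1>>[Pd:5](<-[OH:1][B:3](O)O)(<-[P:2](C(C)C)(C(C)C)C(C)C)([c:6]1c(scc1)C1=NN[C@H](c2ccc(cc2)N2CCCCC2)C1)[c:4]1ccc(cc1)F` What happens here is a transmetalation from boron to palladium. Pd5-C4 forms and C4-B3 breaks. The neural network potential OrbMol v2 gave the energies and structures. Pd5 carries triisopropylphosphine through P2. The fourth partner to note is O1, a hydroxy oxygen that links Pd5 to B3, and B3 also holds two further hydroxy groups. At the start C4 is bound to B3 and already reaches the fourth site on Pd5. On the thienyl ring, the carbon next to C6 carries a pyrazoline ring, and the stereocentre of that ring holds a phenyl ring with a piperidine ring on it. In the end drawing, Pd5 holds O1, P2, C6 and C4, and B3 holds its oxygen atoms alone. Only this step of the coupling was computed, starting from the bound boronate.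

The forecaster began with charge: a cationic palladium center tied through O1 to an anionic, tetrahedral borate held opposite charges inside one molecule, and in the gas phase that pushed strongly toward collapse to neutral species. C4 already seemed to lean on Pd5, opposite the bulky but strongly donating phosphine, and the aryl group only had to slide from boron to palladium inside a small ring. That pointed to a low barrier, with the cost coming mainly from ring strain and from the phosphine resisting a firm bond to the carbon across from it. The forecaster placed the saddle point early to central, with C4-B3 stretched and the new bond to palladium tightened but still longer than its final value. Afterwards boron was pictured as planar and neutral, hanging weakly through O1 as a poorly donating boric acid ligand opposite C6, with the aryl groups somewhat strained as cis neighbours on palladium. Even so, neutralised charges, a palladium-carbon bond gained for a carbon-boron bond lost, and oxygen-stabilised planarity at boron made the step look clearly downhill.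

Now the calculation, energy first. Energies are gas-phase electronic energy, counted from the starting minimum. The path passes through a saddle point 12.8 kcal/mol above the start. The path was followed from a single initial conformer. For the barrier the forecast stood at 9.0 kcal/mol, 3.8 kcal/mol too low. The second minimum sits 1.3 kcal/mol below the first, which leaves 14.1 kcal/mol for the reverse step. On end minus start the forecaster said -16.0 kcal/mol, which is 14.7 kcal/mol too low. The potential imitates ωB97M-V/def2-TZVPD.

Next, the geometry, starting with the carbon that moves. Pd5-C4 is 2.34 Å in the starting form, 2.13 Å at the top of the barrier and 2.04 Å in the final form. The guess of 2.20 Å for the forming bond at the transition state lay 0.07 Å too long. C4-B3 moves from 1.65 Å in the starting form to 2.02 Å at the top of the barrier. The guess for the breaking bond at the saddle point, 1.85 Å, proved 0.17 Å too short. On the boron side, track the oxygen link. In the starting form B3-O1 is 1.56 Å, at the top of the barrier 1.47 Å, in the final form 1.40 Å. Pd5-O1 moves from 2.13 Å in the starting form to 2.16 Å at the top of the barrier. The rest of the frame around palladium is worth a line too. Pd5-C6 stays at 1.97 Å throughout. Around Pd5, C4 faces P2 and O1 faces C6 at the top of the barrier. The angle P2-Pd5-C4 passes from 176° at the top of the barrier to 179° in the final form.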